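`C[Si](C)(C)O[C:7](=[CH2:1])[CH2:2][O:6][C:9](C)=[S:4]`

S4-C1 has to form and O6-C2 has to break, and the board shows both ends of the step: `C[Si](C)(C)O[C:7](=[CH2:1])[CH2:2][O:6][C:9](C)=[S:4]>>C[Si](C)(C)O[C:7]([CH2:1][S:4][C:9](C)=[O:6])=[CH2:2]`. We read the left side slowly. O6 joins C2 to C9, and C9 carries a methyl group and a double bond to S4. C2 is attached to C7, which holds the trimethylsilyloxy group and a double bond to the methylene end C1. On the right, C9-O6 rises to a double bond, S4-C9 drops to a single bond, C2-C7 rises to a double bond and C7-C1 drops to a single bond. The step drawn here, read from left to right, is a concerted [3,3] rearrangement of an O-allylic thiono compound to the S-allylic thiolo compound. At the transition state, S4, C9, O6, C2, C7 and C1 make up a ring of six atoms, and that ring is a chair.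

How long are the two reacting bonds at the saddle point? The optimised structure has lengths of 2.64 Å for S4-C1 and 1.92 Å for O6-C2 at the transition state. For scale, we set beside these an O6-C2 distance of 1.44 Å at the reactant end of the path and an S4-C1 distance of 1.84 Å at the product end of the path.

Now we need a yardstick for how far each bond has come: the bond orders are of Wiberg's kind, in the IAO basis and the charges are IAO charges, at B3LYP-D3(BJ)/def2-SVP. Which of the two has moved further? S4-C1 stands at 27% of its change in bond order at the transition state, while O6-C2 stands at 54% of its change in bond order. Along the path S4-C1 lags behind O6-C2. Where does that put the saddle point between reactant and product? The two forming and breaking bonds have made 41% of their change in bond order on average at the transition state, and the transition state is central. How many stages do we count along the way? The path has a single stage.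

What charge does O6 carry as it parts from C2? We compare a charge of -0.29 e on O6 at the reactant end of the path with a charge of -0.40 e on O6 at the transition state.

Now the energies: unless something else is named, an energy here is an electronic energy at ωB97M-V/def2-TZVP on geometries from B3LYP-D3(BJ)/def2-SVP in the gas phase, and a barrier is counted from the minimum at the reactant end of the path. How high is the climb? The calculation gives a 35.3 kcal/mol barrier at ωB97M-V/def2-TZVP//B3LYP-D3(BJ)/def2-SVP in the gas phase, in electronic energy, above the minimum at the reactant end of the path. And where does the step end? The path closes with a -14.3 kcal/mol reaction energy at ωB97M-V/def2-TZVP//B3LYP-D3(BJ)/def2-SVP in the gas phase, in electronic energy, between the minima at the two ends of the path.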